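`N#C[C:3]1(C#N)[CH2:9][N:6]1c1ccncc1`

Both reactants are three-membered rings of N6, C3 and C9. C3 carries two cyano groups, C9 is a methylene end, and N6 carries a six-membered ring. That ring is 4-pyridyl in `N#C[C:3]1(C#N)[CH2:9][N:6]1c1ccncc1` and phenyl in `N#C[C:3]1(C#N)[CH2:9][N:6]1c1ccccc1`, and nothing else differs. The three-membered ring opens by loss of the C3-C9 bond, and N6-C9 rises to a double bond. The one change sits directly on N6. This atom is bonded to C9, the carbon that loses its bond to C3.

From these structures the forecaster reasoned that N6 would carry a growing positive charge as the C3-C9 bond stretched. The forecaster expected a ring on N6 to relieve that charge by donating from its pi system. A phenyl ring should do this reasonably well, and a 4-pyridyl ring should do it worse. The forecaster argued that the ring nitrogen para to the attachment point would pull electron density out of the ring. The forecaster judged that the difference would be electronic and would arise in the transition state. The forecaster expected the phenyl member to have the lower barrier, and it guessed a value for the gap between the two barriers.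

Unless something else is named, an energy here is an electronic energy at ωB97M-V/def2-TZVP on geometries from B3LYP-D3(BJ)/def2-SVP in the gas phase, and a barrier is counted from the reactant at its lowest located minimum. On the direction of the effect, the blind forecast that the phenyl member would have the lower barrier holds: the barrier in electronic energy above the reactant at its lowest located minimum at ωB97M-V/def2-TZVP//B3LYP-D3(BJ)/def2-SVP in the gas phase for the 4-pyridyl member, 33.5 kcal/mol, is higher than that for the phenyl member, 32.3 kcal/mol. As for its size, the blind forecast of 2.0 kcal/mol for the gap by which the phenyl member would lie below the other, both barriers taken in electronic energy above the reactant at its lowest located minimum at ωB97M-V/def2-TZVP//B3LYP-D3(BJ)/def2-SVP in the gas phase, came out 0.8 kcal/mol too large, which counts as a hit. In the calculation, the barrier in electronic energy above the reactant at its lowest located minimum at ωB97M-V/def2-TZVP//B3LYP-D3(BJ)/def2-SVP in the gas phase of the phenyl member lies 1.2 kcal/mol below that of the 4-pyridyl member.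

The next place to look is the transition state of each member. The change on N6 leads to its neighbour C9, and from C9 to the one bond that breaks, C3-C9. The bond orders are of Wiberg's kind, in the IAO basis, at B3LYP-D3(BJ)/def2-SVP. For that bond, the two members are about the same in the C3-C9 distance and the share of its change in bond order that C3-C9 has made, all at the transition state. As to the position along the step, the transition state is central in both members.

The step ends at the open forms `[CH2:9]=[N+:6](c1ccncc1)[C-:3](C#N)C#N` and `[CH2:9]=[N+:6](c1ccccc1)[C-:3](C#N)C#N`, in which a positively charged N6 is doubly bonded to C9. For these ends of the step, the reaction energy in electronic energy between the separate, relaxed molecules of the two sides at ωB97M-V/def2-TZVP//B3LYP-D3(BJ)/def2-SVP in the gas phase for the 4-pyridyl member, 9.1 kcal/mol, is higher than that for the phenyl member, 6.5 kcal/mol. One further pair of barriers stands beside these: the barrier in electronic energy above the reactant at its lowest located minimum at B3LYP-D3(BJ)/def2-SVP in the gas phase for the 4-pyridyl member, 25.2 kcal/mol, and that for the phenyl member, 24.3 kcal/mol, are about the same.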